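`CO[C@H:8](C)/[CH:2]=[CH:3]\[CH:5]=[CH2:1]`

A: Start with the bonds. H8 sits on C8, the carbon that also carries the methoxy group and a methyl group. The bond H8-C8 breaks, and a new bond H8-C1 forms at the terminal methylene carbon of the chain.

B: And the carbons between them?

A: The chain runs C8, C2, C3, C5, C1. As drawn, C8-C2 rises to a double bond and C2-C3 drops to a single bond. Then C3-C5 rises to a double bond and C5-C1 drops to a single bond. Here is the whole change with labels: `CO[C@H:8](C)/[CH:2]=[CH:3]\[CH:5]=[CH2:1]>>CO/[C:8](C)=[CH:2]\[CH:3]=[CH:5]/[CH3:1]`.

B: That is one way of writing it. Where is the fork, if the bonds are the same?

A: In the geometry of the new double bond at C8. One path goes by the name ZZ-alkenes and gives `C/C=C\C=C(\C)OC`. The other goes by the name EZ-alkenes and gives `C/C=C\C=C(/C)OC`. The alkene next to the new methyl group is drawn alike in both products.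

B: The starting structures?

A: Written `CO[C@H:8](C)/[CH:2]=[CH:3]\[CH:5]=[CH2:1]` for the ZZ-alkenes path and `CO[C@@H:8](C)/[CH:2]=[CH:3]\[CH:5]=[CH2:1]` for the EZ-alkenes path. The connectivity is the same, and the two drawings carry opposite stereo marks at C8. They are mirror images, and either enantiomer can take either path.

B: Then I have three questions. How far has the hydrogen travelled at each saddle point? Where along the path does each saddle point lie? How high is each barrier?

A: A word on the measures before anything else: the charges are IAO charges and the bond orders are of Wiberg's kind, in the IAO basis, at B3LYP-D3(BJ)/def2-SVP. For the hydrogen on the one path, at the ZZ-alkenes transition state, H8-C8 and H8-C1 are about equally far along.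

B: And on the other?

A: There, H8-C8 and H8-C1 are about equally far along at the EZ-alkenes transition state.

B: And the position of the saddle points?

A: According to the bond orders, the transition state is central in both paths.

B: Do the charges on the three atoms of the transfer tell the two apart?

A: In the calculation, the two paths are about the same in the mean share of their change in bond order that the two forming and breaking bonds have made, the charge on H8, the charge on C8, the charge on C1 and the synchronicity, all at the transition state.

B: Then on to energies. What convention do you use?

A: This one: unless something else is named, an energy here is an electronic energy at ωB97M-V/def2-TZVP on geometries from B3LYP-D3(BJ)/def2-SVP in the gas phase, and a barrier is counted from the reactant at its lowest located minimum. For the heights themselves, the barrier in electronic energy above the reactant at its lowest located minimum at ωB97M-V/def2-TZVP//B3LYP-D3(BJ)/def2-SVP in the gas phase on the EZ-alkenes path, 37.1 kcal/mol, and that on the ZZ-alkenes path, 37.7 kcal/mol, are about the same.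

B: What is the gap between them?

A: The computed result is that the barrier in electronic energy above the reactant at its lowest located minimum at ωB97M-V/def2-TZVP//B3LYP-D3(BJ)/def2-SVP in the gas phase of the ZZ-alkenes path and that of the EZ-alkenes path lie 0.6 kcal/mol apart, which counts as about the same.

B: Does the picture look different at the level of the geometries?

A: At that level, the barrier in electronic energy above the reactant at its lowest located minimum at B3LYP-D3(BJ)/def2-SVP in the gas phase on the EZ-alkenes path, 33.6 kcal/mol, and that on the ZZ-alkenes path, 34.0 kcal/mol, are about the same.

B: The products differ in the arrangement around C8. What do the reaction energies say?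

A: On that side, the reaction energy in electronic energy between the separate, relaxed molecules of the two sides at ωB97M-V/def2-TZVP//B3LYP-D3(BJ)/def2-SVP in the gas phase on the EZ-alkenes path, -8.2 kcal/mol, is lower than that on the ZZ-alkenes path, -5.4 kcal/mol.

B: And the verdict on the barriers?

A: As the computed barriers stand, the EZ-alkenes path and the ZZ-alkenes path lie too close to name a winner.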